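`Fc1c(F)c(F)c([N:2]=[N+:9]=[N-:4])c(F)c1F.CO/[CH:8]=[CH:1]/[N+](=O)[O-]`

How high is the barrier when this azide meets this alkene, and how far does that number differ from one level of theory to another?

Let us begin with the drawn structures, before any energy. In the azide, the chain N2, N9, N4 hangs from a benzene ring through N2, and that ring carries five fluorine atoms. N4 is the free end of the chain and bears a formal negative charge, while N9 in the middle bears a formal positive charge. In the alkene, C8 and C1 share the double bond. C8 bears a methoxy group through its oxygen, C1 bears the nitro group, and each of the two carbons keeps one hydrogen. The whole reaction as drawn is `Fc1c(F)c(F)c([N:2]=[N+:9]=[N-:4])c(F)c1F.CO/[CH:8]=[CH:1]/[N+](=O)[O-]>>CO[C@@H:8]1[N:2](c2c(F)c(F)c(F)c(F)c2F)[N:9]=[N:4][C@H:1]1[N+](=O)[O-]`.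

As drawn, from left to right, this step is a 1,3-dipolar cycloaddition of an azide to an alkene.

Now read the product. N2 is bonded to C8 and N4 to C1, so N2-C8 and N4-C1 are the two new bonds, and C8-C1 drops to a single bond, as does N2-N9. The product therefore holds a ring of five atoms: C8, N2, N9, N4 and C1. The methoxy group stands on the ring carbon joined to N2, and the nitro group on the ring carbon joined to N4.

The saddle point between these two ends was optimised at B3LYP-D3(BJ)/def2-SVP, and so were the minima on both sides. Every other level here is a single point on those geometries. Two questions stay open. How high is the barrier at each level? And how far does each number lie from the one at the geometry's own level?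

Unless something else is named, barriers are counted from the separated molecules and given in electronic energy, in the gas phase, at B3LYP-D3(BJ)/def2-SVP. For the saddle point, the calculation finds a barrier of 12.8 kcal/mol at B3LYP-D3(BJ)/def2-SVP in the gas phase, in electronic energy, above the separated molecules.

Start with the level whose name shares its stem with the geometry's own: the single point there gives a barrier of 20.2 kcal/mol at B3LYP/6-31G(d)//B3LYP-D3(BJ)/def2-SVP in the gas phase, in electronic energy, above the separated molecules. A different name and a different basis set come next, with a barrier of 17.7 kcal/mol at ωB97X-D/6-311+G(d,p)//B3LYP-D3(BJ)/def2-SVP in the gas phase, in electronic energy, above the separated molecules. The third single point yields a barrier of 21.9 kcal/mol at M06-2X/def2-TZVP//B3LYP-D3(BJ)/def2-SVP in the gas phase, in electronic energy, above the separated molecules.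

What about the two ends of the step? Starting again from the geometry's own level, we have a -20.6 kcal/mol reaction energy at B3LYP-D3(BJ)/def2-SVP in the gas phase, in electronic energy, between the separate, relaxed molecules of the two sides. The same order of levels continues with a -13.7 kcal/mol reaction energy at B3LYP/6-31G(d)//B3LYP-D3(BJ)/def2-SVP in the gas phase, in electronic energy, between the separate, relaxed molecules of the two sides. Then comes a -24.6 kcal/mol reaction energy at ωB97X-D/6-311+G(d,p)//B3LYP-D3(BJ)/def2-SVP in the gas phase, in electronic energy, between the separate, relaxed molecules of the two sides. Last stands a -19.8 kcal/mol reaction energy at M06-2X/def2-TZVP//B3LYP-D3(BJ)/def2-SVP in the gas phase, in electronic energy, between the separate, relaxed molecules of the two sides.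

Now back to the barrier and your second question, level by level. In electronic energy in the gas phase, the change from B3LYP-D3(BJ)/def2-SVP to B3LYP/6-31G(d)//B3LYP-D3(BJ)/def2-SVP raises the barrier, counted from the separated molecules, by 7.4 kcal/mol. Likewise, in electronic energy in the gas phase, the change from B3LYP-D3(BJ)/def2-SVP to ωB97X-D/6-311+G(d,p)//B3LYP-D3(BJ)/def2-SVP raises the barrier, counted from the separated molecules, by 4.9 kcal/mol. And for the third single point, in electronic energy in the gas phase, the change from B3LYP-D3(BJ)/def2-SVP to M06-2X/def2-TZVP//B3LYP-D3(BJ)/def2-SVP raises the barrier, counted from the separated molecules, by 9.1 kcal/mol.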